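For the step `CO[c:4]1o[cH:3][cH:7][cH:2]1.c1ccc([N:1]=[O:8])cc1>>CO[C@:4]12O[C@H:3]([CH:7]=[CH:2]1)[N:1](c1ccccc1)[O:8]2`, how much does the barrier differ from one level of theory to another when the structures stay the same?

At the saddle point the bonds change in a ring of six atoms: C3, C7, C2, C4, O8 and N1. This saddle point is the exo one, with phenyl as the reference group.

The step drawn here, read from left to right, is a hetero-Diels-Alder reaction of a diene with a heterodienophile.

The diene is the furan ring of `CO[c:4]1[cH:2][cH:7][cH:3]o1`, with the methoxy group on C4 and the ring oxygen joining C4 to C3. The heterodienophile is `[O:8]=[N:1]c1ccccc1`, whose nitrogen N1 carries the phenyl group and is double-bonded to O8. Two bonds form, C3-N1 and C4-O8. On the way to the bicyclic product `CO[C@@:4]12[CH:2]=[CH:7][C@@H:3](O1)[N:1](c1ccccc1)[O:8]2`, C7-C2 rises to a double bond, C3-C7 drops to a single bond, C2-C4 drops to a single bond and N1-O8 drops to a single bond.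

The saddle point and the minima on both sides were optimised at B3LYP-D3(BJ)/def2-SVP, and every other level is a single point on those structures. What does each of these other levels do to the barrier, and how high is the barrier at each?

Unless something else is named, an energy here is an electronic energy at B3LYP-D3(BJ)/def2-SVP in the gas phase and a barrier is counted from the separated molecules.

Take the shifts level by level. First, set against B3LYP-D3(BJ)/def2-SVP, PBE0-D3(BJ)/def2-SVP//B3LYP-D3(BJ)/def2-SVP lowers the barrier, counted from the separated molecules, by 2.4 kcal/mol; both barriers are in electronic energy in the gas phase. Next, set against B3LYP-D3(BJ)/def2-SVP, PBE0-D3(BJ)/def2-TZVP//B3LYP-D3(BJ)/def2-SVP raises the barrier, counted from the separated molecules, by 1.1 kcal/mol; both barriers are in electronic energy in the gas phase. For the third single point, set against B3LYP-D3(BJ)/def2-SVP, ωB97X-D/def2-SVP//B3LYP-D3(BJ)/def2-SVP raises the barrier, counted from the separated molecules, by 3.6 kcal/mol; both barriers are in electronic energy in the gas phase. For the fourth, set against B3LYP-D3(BJ)/def2-SVP, M06-2X/6-311+G(d,p)//B3LYP-D3(BJ)/def2-SVP raises the barrier, counted from the separated molecules, by 4.3 kcal/mol; both barriers are in electronic energy in the gas phase.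

Now the barriers themselves, in the same sequence, beginning at the geometry's own level. There the step has a barrier of 9.4 kcal/mol at B3LYP-D3(BJ)/def2-SVP in the gas phase, in electronic energy, above the separated molecules. The first single point gives a barrier of 7.0 kcal/mol at PBE0-D3(BJ)/def2-SVP//B3LYP-D3(BJ)/def2-SVP in the gas phase, in electronic energy, above the separated molecules. The second comes to a barrier of 10.5 kcal/mol at PBE0-D3(BJ)/def2-TZVP//B3LYP-D3(BJ)/def2-SVP in the gas phase, in electronic energy, above the separated molecules. The third has a barrier of 13.0 kcal/mol at ωB97X-D/def2-SVP//B3LYP-D3(BJ)/def2-SVP in the gas phase, in electronic energy, above the separated molecules. The fourth stands at a barrier of 13.7 kcal/mol at M06-2X/6-311+G(d,p)//B3LYP-D3(BJ)/def2-SVP in the gas phase, in electronic energy, above the separated molecules.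

What remains is the energy of the whole step, again in the same sequence. The geometry's own level yields a -8.8 kcal/mol reaction energy at B3LYP-D3(BJ)/def2-SVP in the gas phase, in electronic energy, between the separate, relaxed molecules of the two sides. The first single point yields a -15.9 kcal/mol reaction energy at PBE0-D3(BJ)/def2-SVP//B3LYP-D3(BJ)/def2-SVP in the gas phase, in electronic energy, between the separate, relaxed molecules of the two sides. The second has a -12.0 kcal/mol reaction energy at PBE0-D3(BJ)/def2-TZVP//B3LYP-D3(BJ)/def2-SVP in the gas phase, in electronic energy, between the separate, relaxed molecules of the two sides. The third comes to a -12.7 kcal/mol reaction energy at ωB97X-D/def2-SVP//B3LYP-D3(BJ)/def2-SVP in the gas phase, in electronic energy, between the separate, relaxed molecules of the two sides. The fourth stands at a -12.5 kcal/mol reaction energy at M06-2X/6-311+G(d,p)//B3LYP-D3(BJ)/def2-SVP in the gas phase, in electronic energy, between the separate, relaxed molecules of the two sides.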